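`COC[C@H](C)[CH:2]=[O+:4][BH3-:6]`

C2 carries one hydrogen and, as its neighbour, a stereocentre with a methyl group and a methoxymethyl group; two carbons separate C2 from the methoxy oxygen. O4, double-bonded to C2, carries B6, and B6 holds three hydrogens, H6 among them, as drawn in `COC[C@H](C)[CH:2]=[O+:4][BH3-:6]>>COC[C@H](C)[CH2:2][O:4][BH2:6]`. As drawn, from left to right, this step is a hydride shift from boron to carbon in the Lewis adduct of a borane and a carbonyl compound. On the left stands an aldehyde whose oxygen is bound to borane, with a formal positive charge on O4 and a formal negative charge on B6. On the right stands a neutral alkoxyborane, in which C2 is a methylene carbon bound to O4 and B6 bears two hydrogens. The H6-C2 bond is new on the product side, and the B6-H6 bond is gone: H6 passes from B6 to C2. C2-O4 drops to a single bond. All energies are electronic energies in the gas phase; a reaction energy is the difference between the reactant and the product, each at its lowest located minimum; only the level of the energy changes: the geometries are those of B3LYP-D3(BJ)/def2-SVP. For this step the calculation gives a reaction energy of -41.2 kcal/mol at M06-2X/def2-TZVP and of -39.0 kcal/mol at ωB97M-V/def2-TZVP, a shift of +2.2 kcal/mol. Among the 253 steps counted for this class, shifts run from +1.8 kcal/mol to +2.6 kcal/mol in eight cases of ten, with a median of +2.2 kcal/mol; among those counted, this step lies inside that span. On a further step of the class, the estimate of the reaction energy at ωB97M-V/def2-TZVP is the value at M06-2X/def2-TZVP plus 2.2 kcal/mol, allowing 0.4 kcal/mol, that span's farthest reach from its median; the margin tells how well the one level can stand in for the other in this class, not how accurate either is. On this step -41.2 kcal/mol plus 2.2 kcal/mol gives -39.0 kcal/mol, which is the value computed at ωB97M-V/def2-TZVP to the tenth.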